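In `CN(C)C(=O)[N-:4]/[N+:1](C)=[N:9]/C.Br[C:6]#[CH:8]>>CN(C)C(=O)[N:4]1[N:1](C)[N:9](C)[C:6](Br)=[CH:8]1`, each of the five labelled atoms carries one substituent. N1 and N9 each bear a methyl group, N4 bears the carbonyl carbon of a dimethylamide group, C6 bears bromine and C8 bears hydrogen. In `C/[N:9]=[N+:1](\C)[N-:4]C(=O)N(C)C` the atoms N4, N1 and N9 make up a chain of three nitrogens. N4 is drawn with a negative formal charge and two neighbours, N1 with a positive formal charge and three neighbours, and N9 with two neighbours, one of them joined through the double bond N9-N1. The other reactant, `[CH:8]#[C:6]Br`, is an alkyne of two carbons, with the triple bond C6-C8 between the bromine end and the hydrogen end.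

The two ends of the nitrogen chain are N4 and N9, and the two ends of the alkyne are C6 and C8. N9-C6 forms and N4-C8 forms, so the chain end with the methyl group is joined to the carbon with bromine, and the chain end with the carbonyl is joined to the carbon with hydrogen. N9-N1 drops to a single bond, C6-C8 drops to a double bond, and N1-N4 is drawn as a single bond on both sides of the arrow. The product `CN(C)C(=O)[N:4]1[CH:8]=[C:6](Br)[N:9](C)[N:1]1C` is a ring of five atoms, running from N4 through N1, N9, C6 and C8 back to N4. Both formal charges are gone from it, each of its three ring nitrogens carries three single bonds, and C6 and C8 share its one ring double bond. The dimethylamide group, the two methyl groups and the bromine are carried through the step unchanged.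

Energies are electronic, at B3LYP-D3(BJ)/def2-SVP; the barrier is counted from the complex of the two partners; each number in a solvent rests on single points at the gas-phase geometries and is set against the gas phase; 0.5 kcal/mol or less counts as about the same. The calculation gives this step a barrier of 14.4 kcal/mol in the gas phase. Acetonitrile raises the barrier by 2.3 kcal/mol in the conductor-like model and raises it by 0.7 kcal/mol in SMD. Toluene raises the barrier by 1.3 kcal/mol in the conductor-like model and lowers it by 0.5 kcal/mol in SMD: the second counts as about the same as in the gas phase. Acetonitrile leaves the barrier 1.0 kcal/mol above where toluene leaves it, both in the conductor-like model. The charges are IAO charges. The labelled atoms are the chain nitrogens N4, N1 and N9 and the alkyne carbons C6 and C8, and at them N9-C6 and N4-C8 form, N9-N1 drops to a single bond and C6-C8 drops to a double bond. The labelled atoms bear 0.22 e less charge, whatever its sign, at the transition state than at the reactant end of the path. Take 100 steps computed alike whose labelled atoms bear over 0.10 e less charge, signs aside, at the transition state: acetonitrile in the conductor-like model lowers the barrier in 31 of them, leaves it about the same in 35 and raises it in 34; this step is among the 34 with the higher barrier; in SMD acetonitrile raises this step's barrier.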